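Each reaction joins two ketenes. One is `C[C:1](=[C:8]=O)C(C)C`, whose C1 carries a methyl and an isopropyl group and is double-bonded to C8. The other is `O=[C:6]=[CH:7]Br` in the bromo member and `CO[CH:7]=[C:6]=O` in the methoxy member, with C7 double-bonded to C6 and carrying one hydrogen and the varied group. Two bonds form, C7-C8 and C6-C1. The varied group stands directly on C7, an atom that gains a bond, and the methyl and isopropyl groups stand on C1, which gains one too. The drawn product has a four-membered ring carrying two ketone groups.

What should the group on C7 do to the barrier? The forecaster pictured C7 as the nucleophilic end attacking C8. The forecaster assumed that a methoxy group on C7 should raise the electron density there (probably a mistake, as methoxy draws σ density from its own carbon and gives π density mainly to the far one) and so make that attack more favorable. The forecaster expected some stabilization of the methoxy ketene itself to cancel only part of that gain, but was mistaken to assume such stabilization, since an alkoxy group destabilizes a ketene. Bromine should drain density from C7 and make the attack less favorable. The forecaster expected the methoxy member to have the lower barrier, and it guessed a size for the gap.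

Energies are given in electronic energy at ωB97M-V/def2-TZVP//B3LYP-D3(BJ)/def2-SVP in the gas phase, unless something else is named, and a barrier is counted from the separated molecules. The blind forecast that the methoxy member would have the lower barrier holds: the barrier in electronic energy above the separated molecules at ωB97M-V/def2-TZVP//B3LYP-D3(BJ)/def2-SVP in the gas phase for the bromo member, 23.9 kcal/mol, is higher than that for the methoxy member, 18.2 kcal/mol. The barrier in electronic energy above the separated molecules at ωB97M-V/def2-TZVP//B3LYP-D3(BJ)/def2-SVP in the gas phase of the bromo member lies 5.7 kcal/mol above that of the methoxy member. On the size of that gap, the blind forecast of 2.0 kcal/mol for the gap by which the methoxy member would lie below the other, both barriers taken in electronic energy above the separated molecules at ωB97M-V/def2-TZVP//B3LYP-D3(BJ)/def2-SVP in the gas phase, came out 3.7 kcal/mol too small.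

What do the two transition states look like? The varied group stands on C7. The next bond to ask about is C7-C8. C7-C8 at the transition state of the methoxy member, 1.78 Å, is shorter than that bond at the transition state of the bromo member, 1.85 Å. The other forming bond is C6-C1. The optimised structures show 1.78 Å for C7-C8 and 2.91 Å for C6-C1 at the transition state of the methoxy member and 1.85 Å for C7-C8 and 2.94 Å for C6-C1 at the transition state of the bromo member. By bond order is meant the Wiberg bond order in the IAO basis, at B3LYP-D3(BJ)/def2-SVP. The two members are about the same in the C6-C1 distance, the mean share of their change in bond order that the two forming bonds have made and the synchronicity, all at the transition state.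

Which bond has come further in each member? At the transition state of the methoxy member, C6-C1 is less advanced than C7-C8, and C7-C8 is further along than C6-C1 at the transition state of the bromo member. The transition state is early in both members.

Where does each step end? The reaction energy in electronic energy between the separate, relaxed molecules of the two sides at ωB97M-V/def2-TZVP//B3LYP-D3(BJ)/def2-SVP in the gas phase for the bromo member, -33.5 kcal/mol, is higher than that for the methoxy member, -37.1 kcal/mol.

Does the barrier go along with the C7-C8 distance at the transition state?

In this pair the lower barrier in electronic energy above the separated molecules at ωB97M-V/def2-TZVP//B3LYP-D3(BJ)/def2-SVP in the gas phase goes with the shorter C7-C8 distance at the transition state.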